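In `Br[C:9]([CH:3]=[CH2:4])=[CH2:5].COC(=O)[C:1](Cl)=[CH2:6]>>COC(=O)[C@:1]1(Cl)[CH2:4][CH:3]=[C:9](Br)[CH2:5][CH2:6]1`, a bromine atom sits on C9 of the diene, an open-chain butadiene, while a chlorine atom and a methyl ester group both sit on C1 of the dienophile, an acrylate ester. The diene's four carbons run C4, C3, C9, C5: C4 and C5 are methylene ends, C3 carries one hydrogen, and C9 carries bromine in place of a hydrogen. The dienophile's alkene is C1-C6, where C1 carries no hydrogen and C6 is a methylene end. The carbonyl carbon of the ester is bonded directly to C1.

Two bonds form: C4-C1 joins the methylene end beside C3 to the carbon bearing chlorine and the ester, and C5-C6 joins the methylene end beside C9 to the methylene end of the alkene. In the same step, C4-C3 drops to a single bond, C9-C5 drops to a single bond, C1-C6 drops to a single bond, and C3-C9 rises to a double bond. The product has a new six-membered carbon ring, in which C1 bears chlorine and the ester group and C9 is an alkene carbon bearing bromine.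

As drawn, this reaction is a Diels-Alder reaction; a card (the numbers of one class's reactions, counted together) of that class is counted over 42 such reactions that we have computed ourselves; they all pair a 2-substituted open-chain diene with a 1,1-disubstituted alkene; the card takes, of each reaction, the path that puts the dienophile's carbonyl, cyano or nitro group endo (under the diene, towards its two inner carbons) and places the carbon that bears it 1,4 to the diene's substituted carbon on the new ring. A barrier counts from the separated molecules; all energies are electronic, at ωB97M-V/def2-TZVP//B3LYP-D3(BJ)/def2-SVP in the gas phase. Eight of ten barriers of the card lie between 12.9 kcal/mol and 18.7 kcal/mol; the median is 16.1 kcal/mol. Estimating each member by the median of all the others gives a mean absolute error of 1.8 kcal/mol, and 60% of the members come out within two kcal/mol. The other members' median gives this reaction 16.1 kcal/mol. This reaction's own calculation finds a barrier of 16.8 kcal/mol. Held against the range that eight in ten of the card's barriers fill, this barrier lies inside it. The estimate missed by 0.7 kcal/mol, too low; that is smaller than the card's mean error of 1.8 kcal/mol. At the saddle point, for C4-C1 eight of ten of the card's reactions have 2.52 Å to 2.87 Å, the card estimates 2.70 Å, and the calculation gives 2.61 Å; for C5-C6 eight of ten of the card's reactions have 1.97 Å to 2.08 Å, the card estimates 2.02 Å, and the calculation gives 2.02 Å. Which of the two forming bonds is the longer, the estimate has right: C4-C1.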